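What happens to the atoms in this step, what does its barrier come to at two levels of theory, and what can I allow for on a next step of the same class?

On the left of `CC[S:6][O:9][CH2:3][C:8]#[C:4]c1ccccc1>>CC[S@@:6](=[O:9])[C:4](c1ccccc1)=[C:8]=[CH2:3]`, an ethyl group sits on S6 and a phenyl group sits on C4. The step drawn here, read from left to right, is a [2,3]-sigmatropic rearrangement of a propargylic sulfenate to an allenyl sulfoxide.

Take the reactant along its chain. The chain runs from S6 through O9 to the methylene carbon C3, on to C8 and then to C4. S6 has two neighbours, the ethyl carbon and O9, and O9 has two, S6 and C3. C3 carries two hydrogens and is joined to C8 by a single bond. C8 and C4 share a triple bond. C8 bears no hydrogen, and C4 has the phenyl ring as its other neighbour.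

The reacting atoms are S6, O9, C3, C8 and C4, and at the saddle point they form a ring of five atoms. The two ends of that chain, S6 and C4, are the atoms that meet: the C4-S6 bond forms. The C3-O9 bond breaks. Three other bonds change as drawn: C3-C8 rises to a double bond, O9-S6 rises to a double bond, and C4-C8 drops to a double bond. Neither the ethyl group nor the phenyl ring has a bond on that list.

In the product, C8 stands between two double bonds, with a terminal methylene at C3. C4 now bears the phenyl ring and S6. S6 bears the ethyl group, C4 and a double bond to O9, and it is drawn with a defined configuration.

Both barriers are electronic energies in the gas phase, counted from the reactant at its lowest located minimum, on geometries from B3LYP-D3(BJ)/def2-SVP. At M06-2X/def2-TZVP this step's barrier is 24.8 kcal/mol, at ωB97M-V/def2-TZVP 22.9 kcal/mol: a move by -1.9 kcal/mol. That move has a median of -1.7 kcal/mol in its class (42 steps computed alike) and runs from -2.4 kcal/mol to -1.3 kcal/mol in eight of ten: this step lies inside that span. A next step of this class computed alike: its barrier at M06-2X/def2-TZVP plus the class's median, give or take 0.7 kcal/mol, is what to expect at ωB97M-V/def2-TZVP: it held in eight of ten or more of these steps. For this step too the sum came within the allowance: 23.1 kcal/mol, 0.2 kcal/mol from its barrier at ωB97M-V/def2-TZVP; without the median added the miss is 1.9 kcal/mol; this step is itself among the 42 steps counted.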